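`O=c1o[cH:5][cH:2][cH:4][c:8]1C(F)(F)F.CC(C)(C)[C:9]#[CH:7]>>CC(C)(C)[C:9]1=[CH:7][C@H:5]2OC(=O)[C@:8]1(C(F)(F)F)[CH:4]=[CH:2]2`

`O=c1o[cH:5][cH:2][cH:4][c:8]1C(F)(F)F.[CH:9]#[CH:7]>>O=C1O[C@H:5]2[CH:2]=[CH:4][C@:8]1(C(F)(F)F)[CH:9]=[CH:7]2`

The two reactions drawn here belong to one class: read from left to right, each is a Diels-Alder reaction of a 2-pyrone with an alkyne.

What stays the same in both reactions is the pyrone. It is a six-membered lactone ring: the ring oxygen stands between the carbonyl carbon and C5, and C5, C2, C4 and C8 run round the rest of the ring back to the carbonyl carbon. As drawn, C2-C5 and C8-C4 are the ring double bonds, and C4-C2 is the single bond between them. C8 carries a trifluoromethyl group and is joined directly to the carbonyl carbon. C5 carries a hydrogen and is joined to the ring oxygen. The partner is an alkyne in each case, with C9 and C7 as its triple-bonded carbons and a hydrogen on C7.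

In both reactions two bonds form: C8-C9 and C5-C7. No bond breaks as drawn. C2-C5 drops to a single bond, C8-C4 drops to a single bond, and C4-C2 rises to a double bond. C9-C7, a triple bond in the alkyne, is a double bond in the product.

The one group that is changed stands on C9, an atom that gains a bond: a tert-butyl group in the tert-butyl member, a hydrogen in the hydrogen member, whose alkyne is acetylene itself. Each product is a bridged bicyclic lactone with C8 and C5 as bridgeheads, linked by three bridges: the lactone unit, C4 and C2, and C9 and C7.

The zero of both barriers is the separated molecules; each structure is the one optimised at B3LYP-D3(BJ)/def2-SVP, whatever the level of its energy; which barrier is the lower is said only for gaps over 1.0 kcal/mol; the numbers compared are electronic energies in the gas phase.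

At M06-2X/def2-TZVP the barrier is 26.5 kcal/mol for the tert-butyl member and 22.0 kcal/mol for the hydrogen member, a gap of 4.5 kcal/mol with the hydrogen member as the lower.

The tert-butyl member's barrier stands at 26.0 kcal/mol and the hydrogen member's at 22.2 kcal/mol at ωB97M-V/def2-TZVP; the hydrogen member's is the lower by 3.8 kcal/mol.

The barriers move by -0.5 kcal/mol for the tert-butyl member and by +0.2 kcal/mol for the hydrogen member between M06-2X/def2-TZVP and ωB97M-V/def2-TZVP; taken as the hydrogen member's barrier less the tert-butyl member's, the gap is -4.5 kcal/mol at M06-2X/def2-TZVP and -3.8 kcal/mol at ωB97M-V/def2-TZVP, a move of 0.7 kcal/mol.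

Taking the counted pairs of the class together, 533 pairs of 315 reactions, the median size of a barrier's move is 0.5 kcal/mol, that of a gap's move 0.3 kcal/mol; 0.6 kcal/mol or less is the move of eight gaps in ten; counted over the 319 pairs whose gap is called at M06-2X/def2-TZVP: the same order at ωB97M-V/def2-TZVP in 273, the other order in none, too close to call in 46; this pair is among those counted.

For a further pair of this class, carry the gap over from M06-2X/def2-TZVP to ωB97M-V/def2-TZVP unchanged and allow 0.6 kcal/mol, which covers eight cases of ten; a single barrier moves further, though by less than twice as much: 0.5 kcal/mol in the median against 0.3 kcal/mol; what is counted is what the change of level does to a pair's gap, not the error of either level.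

This pair's own move of the gap, 0.7 kcal/mol, lies beyond the 0.6 kcal/mol that covers eight cases of ten; the order of the two holds, with the hydrogen member the lower at M06-2X/def2-TZVP as at ωB97M-V/def2-TZVP.

How often such an estimate holds was counted on some computed cases of the class; for further cases it may hold less often.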